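At the reactant end of the path stand two molecules, `C=[N+](C)[N-]C(=O)OC` and `C=CC(=O)NC`. With labels on the reacting atoms, the whole step is drawn as `COC(=O)[N-:5][N+:2](C)=[CH2:8].CNC(=O)[CH:6]=[CH2:3]>>CNC(=O)[C@H:6]1[CH2:8][N:2](C)[N:5](C(=O)OC)[CH2:3]1`.

As drawn, from left to right, this step is a 1,3-dipolar cycloaddition of an azomethine imine to an alkene.

In the first partner, N2 bears a methyl group and the formal positive charge, and a double bond joins it to the methylene carbon C8. Its other neighbour, N5, bears the formal negative charge and the methoxycarbonyl group. In the second partner, C6 bears the methylcarbamoyl group and one hydrogen, and a double bond joins it to the terminal methylene carbon C3.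

Reading the two sides of the arrow against each other gives the bookkeeping. C8 is bonded to C6 on the product side and N5 is bonded to C3, so two bonds form: C8-C6 and N5-C3. C8-N2 drops to a single bond, and C6-C3 drops to a single bond. N2 keeps its methyl group, N5 keeps its methoxycarbonyl group, and C6 keeps its methylcarbamoyl group. Both formal charges are gone from the drawn product, `CNC(=O)[C@H]1CN(C)N(C(=O)OC)C1`, a saturated five-membered ring of three carbons and two neighbouring nitrogens. This path runs through an endo transition state, the reference group for that word being the methylcarbamoyl group on the alkene, with that group's carbonyl turned s-cis to the reacting C6-C3 double bond.

Following the path calls for energies and bond orders. Unless the sentence names something else, read every energy as electronic energy at B3LYP-D3(BJ)/def2-SVP in the gas phase and every barrier as measured from the complex of the two partners, and the charges are IAO charges and the bond orders are of Wiberg's kind, in the IAO basis.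

The atoms to watch are C8 and C6, and N5 and C3, the pairs joined by the two new bonds. At 2% of the stretch of the path in which the bonds change, the electronic energy at B3LYP-D3(BJ)/def2-SVP in the gas phase is 1.1 kcal/mol above the complex of the two partners, with C8-C6 at 2.83 Å (bond order 0.07), N5-C3 at 2.45 Å (0.12).

Where does the transition state lie? The transition state lies at 40% of the stretch of the path in which the bonds change. How much of their change in bond order have the two forming bonds made there? The two forming bonds have made 29% of their change in bond order at the transition state, on average: by that measure (under 40% early, over 60% late) it is early; where it lies on the way, in per cent of the stretch, is another measure. How high is the transition state? The calculation gives a barrier of 4.0 kcal/mol in electronic energy above the complex of the two partners at B3LYP-D3(BJ)/def2-SVP in the gas phase. Beside it stands a barrier of 6.7 kcal/mol in electronic energy above the complex of the two partners at ωB97M-V/def2-TZVP//B3LYP-D3(BJ)/def2-SVP in the gas phase. The path runs in one stage.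

Past the transition state, the pairs C8 with C6 and N5 with C3 are the ones to read again. At 77% of the stretch of the path in which the bonds change, the electronic energy at B3LYP-D3(BJ)/def2-SVP in the gas phase is 11.1 kcal/mol below the complex of the two partners, with C8-C6 at 1.97 Å (bond order 0.69), N5-C3 at 1.72 Å (0.79). At 77% of that stretch the path is not yet at its end: the energy there lies 27.4 kcal/mol above the minimum at the product end of the path. The step as a whole has a -38.5 kcal/mol reaction energy in electronic energy between the minima at the two ends of the path at B3LYP-D3(BJ)/def2-SVP in the gas phase.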